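For this one step, how far does the barrier differ from level to level?

Let us take it slowly and begin with the drawing: `O=[C:1]=[C:6](F)F.COC(OC)[C:9]#[C:3]C(F)(F)F>>COC(OC)[C:9]1=[C:3](C(F)(F)F)[C:6](F)(F)[C:1]1=O`. Look at the left side, at the molecule with the oxygen. C1 carries that oxygen and is doubly bonded to C6, and C6 carries two fluorine atoms. Now look at the other molecule. C9 and C3 are the two ends of a triple bond. C9 carries a carbon with two methoxy groups and one hydrogen, and C3 carries the trifluoromethyl group. On the right side, C6 is joined to C3 and C1 is joined to C9, so a four-membered ring closes. Two new bonds form, C6-C3 and C1-C9. C6-C1 drops to a single bond, and C9-C3, a triple bond on the left, is a double bond on the right. C1 keeps its oxygen.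

The step drawn here, read from left to right, is a [2+2] cycloaddition of a ketene with an alkyne to a cyclobutenone.

The saddle point and the minima on both sides were optimised at B3LYP-D3(BJ)/def2-SVP in gas phase, and every other level here is a single point on those geometries. Two questions are open. What does going from the geometry's own level to each other level do to the barrier of this step? And how high is the barrier at each level?

Before any energy, a word on how to read them: unless the sentence names something else, read every energy as electronic energy at B3LYP-D3(BJ)/def2-SVP in the gas phase and every barrier as measured from the separated molecules.

We take the names one after another, beginning with the shifts. The first name shares its stem and its basis set with the geometry's own level. In electronic energy in the gas phase, the change from B3LYP-D3(BJ)/def2-SVP to B3LYP/def2-SVP//B3LYP-D3(BJ)/def2-SVP raises the barrier, counted from the separated molecules, by 6.7 kcal/mol. The second name brings another functional and another basis set. In electronic energy in the gas phase, the change from B3LYP-D3(BJ)/def2-SVP to M06-2X/6-31G(d)//B3LYP-D3(BJ)/def2-SVP raises the barrier, counted from the separated molecules, by 2.0 kcal/mol. The third name also differs in both. In electronic energy in the gas phase, the change from B3LYP-D3(BJ)/def2-SVP to ωB97X-D/def2-TZVP//B3LYP-D3(BJ)/def2-SVP raises the barrier, counted from the separated molecules, by 7.6 kcal/mol.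

Now for the second question, with the levels in the same order, behind the geometry's own. With the saddle point and the minima on both sides kept as optimised at B3LYP-D3(BJ)/def2-SVP, the barrier in electronic energy above the separated molecules in the gas phase comes to 2.5 kcal/mol at B3LYP-D3(BJ)/def2-SVP, 9.2 kcal/mol at B3LYP/def2-SVP, 4.5 kcal/mol at M06-2X/6-31G(d) and 10.1 kcal/mol at ωB97X-D/def2-TZVP.

The other end of the path has its own numbers too: what separates the two molecules on the left from the ring on the right? The calculation finds a reaction energy of -76.8 kcal/mol at B3LYP-D3(BJ)/def2-SVP in the gas phase, in electronic energy, between the separate, relaxed molecules of the two sides. Then comes a reaction energy of -69.8 kcal/mol at B3LYP/def2-SVP//B3LYP-D3(BJ)/def2-SVP in the gas phase, in electronic energy, between the separate, relaxed molecules of the two sides. The second name brings a reaction energy of -80.1 kcal/mol at M06-2X/6-31G(d)//B3LYP-D3(BJ)/def2-SVP in the gas phase, in electronic energy, between the separate, relaxed molecules of the two sides. The third name brings a reaction energy of -74.9 kcal/mol at ωB97X-D/def2-TZVP//B3LYP-D3(BJ)/def2-SVP in the gas phase, in electronic energy, between the separate, relaxed molecules of the two sides.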